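What can we say about this barrier before anything is computed for this molecule? Let us put the structures on the board and read them slowly.

The reactant is `N#C[C@H]1C[C@H:3]2C[N:2]12`. We see two rings joined along the bond between N2 and C3: a three-membered ring holding N2, C3 and one methylene carbon, and a four-membered ring holding N2, C3, another methylene carbon and the carbon that bears the cyano group. N2 is bonded to three carbons and carries no hydrogen. C3 carries H3. The product is `N#C[C@H]1C[C-:3]2C[NH+:2]12`. The carbon skeleton is drawn as it was, but the former H3 now stands on N2, which is drawn with a positive formal charge, and C3 is drawn with a negative one. Reading the two drawings against one another, we get the event: N2-H3 forms and C3-H3 breaks. H3 moves between two atoms that are themselves bonded, so the reacting atoms N2, C3 and H3 form a ring of three atoms at the transition state.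

Do we know relatives of this hydrogen shift, and by what are they relatives?

What makes these reactions one class: N2-H3 forms, C3-H3 breaks, and C3-N2 changes its bond order; one reactant molecule; the data set of Grambow, Pattanaik and Green, computed anew at B3LYP-D3(BJ)/def2-SVP. Nothing else is shared by rule. The numbers of the class are counted over 52 of the reactions of this class from the data set of Grambow, Pattanaik and Green that we have computed anew, drawn by lot, each with a path of our own that joins its two ends.

We begin with geometry, since the saddle point has to be imagined before it can be priced. How long is the breaking bond in these relatives? The count over them gives a median C3-H3 length of 1.39 Å at the transition states of the class, framed by a 10th-percentile C3-H3 length of 1.35 Å and a 90th-percentile C3-H3 length of 1.57 Å. What does that say for our molecule? For the breaking bond, the class card's estimate of 1.39 Å for C3-H3 at the transition state, made without this reaction, came out 0.02 Å too long. For the forming bond, the class card's estimate of 1.18 Å for N2-H3 at the transition state, made without this reaction, came out 0.05 Å too short. The optimised saddle point of this reaction itself has lengths of 1.23 Å for N2-H3 and 1.37 Å for C3-H3 at the transition state. As to where it stands on the path, the transition state is central.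

Now we turn to the energies, and we fix our convention once: the level is ωB97M-V/def2-TZVP//B3LYP-D3(BJ)/def2-SVP in the gas phase and the energies are given in electronic energy, unless something else is named; a barrier is counted from the minimum at the reactant end of the path.

How high do the relatives have to climb? Our anchor is a median barrier of the class of 69.9 kcal/mol in electronic energy above the minimum at the reactant end of the path. Toward the easy end of the distribution we find a 10th-percentile barrier of the class of 63.2 kcal/mol. And where do these paths end? The same count yields a median reaction energy of the class of 50.1 kcal/mol in electronic energy.

What does the card then offer for our bicyclic nitrile, which it has not seen? Here the class card's estimate of 70.0 kcal/mol for the barrier in electronic energy above the minimum at the reactant end of the path at ωB97M-V/def2-TZVP//B3LYP-D3(BJ)/def2-SVP in the gas phase, made without this reaction, came out 8.0 kcal/mol too high. How good is this way of estimating over the whole sample? The test of the card on its own sample leaves a mean absolute error of 6.9 kcal/mol for the card's own estimate of the barrier in electronic energy (the median of the other members), each member left out in turn.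

Finally we let the molecule speak for itself. Between its two ends the computed path has a reaction energy of 47.2 kcal/mol in electronic energy between the minima at the two ends of the path at ωB97M-V/def2-TZVP//B3LYP-D3(BJ)/def2-SVP in the gas phase. For the climb to the saddle point, the calculation finds a barrier of 62.0 kcal/mol in electronic energy above the minimum at the reactant end of the path at ωB97M-V/def2-TZVP//B3LYP-D3(BJ)/def2-SVP in the gas phase.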